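Follow the step `COC[C@@H]1C[C@H:6]2[CH:4]=[CH:1][C@:8]1(C(=O)OC)[C:5](=O)[O:2]2>>COC[C@@H]1C[CH:6]=[CH:4][CH:1]=[C:8]1C(=O)OC.O=[C:5]=[O:2]` along its path from the reactant end to the product end, and state where its transition state lies and how high it stands.

C8 is a quaternary ring carbon. It carries the methyl ester group and is bonded to C1, to C5 and to the ring carbon that bears the methoxymethyl group. C5 is the carbonyl carbon of the lactone bridge, and its single-bonded oxygen O2 joins it to C6. C6 carries one hydrogen and is bonded to O2, to C4 and to the ring methylene group. C1 and C4 are the two alkene carbons, each with one hydrogen, and they link C8 to C6. The carbocycle of the reactant has six ring atoms. C8 and C6 are the bridgeheads, spanned by the lactone bridge of C5 and O2.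

As drawn, two bonds break: C8-C5 and C6-O2. O2-C5 rises to a double bond, and C5 and O2 leave as part of carbon dioxide. C1-C4 drops to a single bond. C8-C1 rises to a double bond, and C4-C6 rises to a double bond. The ester group stays on C8, and the methoxymethyl group stays on its ring carbon.

The step drawn here, read from left to right, is a retro-Diels-Alder loss of carbon dioxide from the bicyclic adduct of a 2-pyrone and an alkene.

For the calculation, unless something else is named, an energy here is an electronic energy at B3LYP-D3(BJ)/def2-SVP in the gas phase, and a barrier is counted from the minimum at the reactant end of the path. Further, by bond order is meant the Wiberg bond order in the IAO basis, by charge the IAO charge.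

The bonds to watch in the calculation are C8-C5 and C6-O2: at 24% of the stretch of the path in which the bonds change the electronic energy at B3LYP-D3(BJ)/def2-SVP in the gas phase is 19.3 kcal/mol above the minimum at the reactant end of the path, with C8-C5 at 1.65 Å (bond order 0.80), C6-O2 at 1.85 Å (0.64).

Where does the transition state lie? The transition state comes at 50% of the stretch of the path in which the bonds change.

How high does it stand? The computed climb comes to a barrier of 28.7 kcal/mol in electronic energy above the minimum at the reactant end of the path at B3LYP-D3(BJ)/def2-SVP in the gas phase, beside a barrier of 35.9 kcal/mol in electronic energy above the minimum at the reactant end of the path at ωB97M-V/def2-TZVP//B3LYP-D3(BJ)/def2-SVP in the gas phase.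

How far have the two breaking bonds changed at that point? The two breaking bonds have made 54% of their change in bond order at the transition state, on average: by that measure (under 40% early, over 60% late) it is central; where it lies on the way, in per cent of the stretch, is another measure.

The path runs in one stage.

On the way down, the atoms to look at are C8, C5, C6 and O2: at 97% of the stretch of the path in which the bonds change the electronic energy at B3LYP-D3(BJ)/def2-SVP in the gas phase is 6.7 kcal/mol above the minimum at the reactant end of the path, with C8-C5 at 2.41 Å (bond order 0.07), C6-O2 at 2.40 Å (0.03).

At 97% of that stretch the path is not yet at its end: the energy there lies 23.4 kcal/mol above the minimum at the product end of the path. The step as a whole comes to a -16.7 kcal/mol reaction energy in electronic energy between the minima at the two ends of the path at B3LYP-D3(BJ)/def2-SVP in the gas phase.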